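The step `COC(=O)C[C:7]#[N+:2][CH-:8][C:1](C#N)=[CH2:9]>>COC(=O)C[C:7]1=[N:2][CH:8]=[C:1](C#N)[CH2:9]1` has one bond to make, C7-C9, and none to break. As drawn, from left to right, this step is a 1,5-electrocyclisation of a C-vinyl nitrile ylide. In the reactant, C7 carries the methylene group that leads to the ester group and is triply bonded to N2, which bears the formal positive charge. C8 bears the formal negative charge and links N2 to C1, and C1 carries the cyano group and the methylene end C9. C7 and C9 stand at the two ends of this chain of five atoms, so the new bond closes a five-membered ring. Around that ring the drawing rearranges the remaining bonds: C8-C1 rises to a double bond, C1-C9 drops to a single bond, and C7-N2 is drawn double in the product. The formal charges are gone from the product as drawn.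

The saddle point and the minima on both sides were optimised at B3LYP-D3(BJ)/def2-SVP. Two questions are open. How high is the barrier to this ring closure, and how far does the number differ from level to level on these geometries?

Energies are given in electronic energy at B3LYP-D3(BJ)/def2-SVP in the gas phase and a barrier is counted from the reactant at its lowest located minimum, unless something else is named. The ring closure faces an 11.9 kcal/mol barrier in electronic energy above the reactant at its lowest located minimum at B3LYP-D3(BJ)/def2-SVP in the gas phase. The step as a whole comes with a reaction energy of -45.4 kcal/mol in electronic energy between the reactant and the product, each at its lowest located minimum at B3LYP-D3(BJ)/def2-SVP in the gas phase.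

Every other level is a single point on those geometries, and the basis sets come first. One single point gives a 10.9 kcal/mol barrier in electronic energy above the reactant at its lowest located minimum at B3LYP-D3(BJ)/6-31G(d)//B3LYP-D3(BJ)/def2-SVP in the gas phase. Its counterpart for the whole step is a reaction energy of -47.8 kcal/mol in electronic energy between the reactant and the product, each at its lowest located minimum at B3LYP-D3(BJ)/6-31G(d)//B3LYP-D3(BJ)/def2-SVP in the gas phase. The next basis set gives an 11.8 kcal/mol barrier in electronic energy above the reactant at its lowest located minimum at B3LYP-D3(BJ)/def2-TZVP//B3LYP-D3(BJ)/def2-SVP in the gas phase, along with a reaction energy of -44.0 kcal/mol in electronic energy between the reactant and the product, each at its lowest located minimum at B3LYP-D3(BJ)/def2-TZVP//B3LYP-D3(BJ)/def2-SVP in the gas phase. Set against B3LYP-D3(BJ)/def2-SVP, B3LYP-D3(BJ)/def2-TZVP//B3LYP-D3(BJ)/def2-SVP moves the barrier, counted from the reactant at its lowest located minimum, by 0.1 kcal/mol: the two values count as about the same; both barriers are in electronic energy in the gas phase.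

A change of functional on the basis set of the geometry's own level comes next, with an 11.5 kcal/mol barrier in electronic energy above the reactant at its lowest located minimum at PBE0-D3(BJ)/def2-SVP//B3LYP-D3(BJ)/def2-SVP in the gas phase. For the whole step this level has a reaction energy of -52.3 kcal/mol in electronic energy between the reactant and the product, each at its lowest located minimum at PBE0-D3(BJ)/def2-SVP//B3LYP-D3(BJ)/def2-SVP in the gas phase. Set against B3LYP-D3(BJ)/def2-SVP, PBE0-D3(BJ)/def2-SVP//B3LYP-D3(BJ)/def2-SVP moves the barrier, counted from the reactant at its lowest located minimum, by 0.4 kcal/mol: the two values count as about the same; both barriers are in electronic energy in the gas phase.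

The remaining two levels change functional and basis set at once. The first of them yields an 11.2 kcal/mol barrier in electronic energy above the reactant at its lowest located minimum at ωB97X-D/def2-TZVP//B3LYP-D3(BJ)/def2-SVP in the gas phase, and for the whole step a reaction energy of -52.2 kcal/mol in electronic energy between the reactant and the product, each at its lowest located minimum at ωB97X-D/def2-TZVP//B3LYP-D3(BJ)/def2-SVP in the gas phase. Set against B3LYP-D3(BJ)/def2-SVP, ωB97X-D/def2-TZVP//B3LYP-D3(BJ)/def2-SVP moves the barrier, counted from the reactant at its lowest located minimum, by 0.7 kcal/mol: the two values count as about the same; both barriers are in electronic energy in the gas phase. The second yields a 9.5 kcal/mol barrier in electronic energy above the reactant at its lowest located minimum at ωB97M-V/def2-TZVP//B3LYP-D3(BJ)/def2-SVP in the gas phase, and for the whole step a reaction energy of -53.6 kcal/mol in electronic energy between the reactant and the product, each at its lowest located minimum at ωB97M-V/def2-TZVP//B3LYP-D3(BJ)/def2-SVP in the gas phase. Set against B3LYP-D3(BJ)/def2-SVP, ωB97M-V/def2-TZVP//B3LYP-D3(BJ)/def2-SVP lowers the barrier, counted from the reactant at its lowest located minimum, by 2.4 kcal/mol; both barriers are in electronic energy in the gas phase.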